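`Cl[C:4]#[N+:9][O-:2].c1coc([C:5]#[N:3])n1`

Let me read the structures. I take the chlorine-bearing molecule. C4 carries a chlorine atom. C4 is triple-bonded to N9, and N9 bears the formal plus charge. O2 sits on N9 and bears the formal minus charge. The chain runs from chlorine through C4 and N9 to O2, and it is straight as far as the drawing tells me. Now the other molecule. C5 and N3 are joined by a triple bond and form a cyano group. C5 is attached to a five-membered ring that holds one oxygen and one nitrogen. The ring carbon that bears C5 stands between that oxygen and that nitrogen. The oxygen of that ring carries no label, and neither does its nitrogen. I settle on this reading and move on.

Written out, the reaction is `Cl[C:4]#[N+:9][O-:2].c1coc([C:5]#[N:3])n1>>Cl[c:4]1[n:9][o:2][c:5](-c2ncco2)[n:3]1`. The step drawn here, read from left to right, is a 1,3-dipolar cycloaddition of a nitrile oxide to a nitrile.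

Two bonds form: C4-N3 and O2-C5. I walk around the new ring to check it: C4, N9, O2, C5, N3, and back to C4. That makes a five-membered ring. C4-N9, N9-O2 and N3-C5 are already there in the partners and stay in that ring. The chlorine stays on C4. The other ring stays on C5, and it now links the two rings through a single bond. Its hydrogens stay as they are.

I need the conventions now, and then I can walk the path from the reactant end. Barriers are counted from the complex of the two partners; unless something else is named they are given in electronic energy, in the gas phase, at B3LYP-D3(BJ)/def2-SVP. Bond orders are Wiberg bond orders in the IAO basis.

I watch the atoms C4, N3, O2 and C5. At 24% of the stretch of the path in which the bonds change the electronic energy at B3LYP-D3(BJ)/def2-SVP in the gas phase is 13.3 kcal/mol above the complex of the two partners, with C4-N3 at 2.11 Å (bond order 0.24), O2-C5 at 2.31 Å (0.17).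

Where does the transition state lie? The transition state lies at 28% of the stretch of the path in which the bonds change.

How high is the barrier? The calculation finds a barrier in electronic energy above the complex of the two partners at B3LYP-D3(BJ)/def2-SVP in the gas phase that comes to 13.4 kcal/mol. Beside it stands a barrier in electronic energy above the complex of the two partners at ωB97M-V/def2-TZVP//B3LYP-D3(BJ)/def2-SVP in the gas phase that comes to 15.6 kcal/mol.

How far have the bond changes come at the transition state? Judged by how far the bond changes have come at the transition state, 20% on average (under 40% early, over 60% late), the transition state is early; the per cent of the stretch says where it lies on the way, which is another measure. The path has a single stage.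

I turn back to C4-N3 and O2-C5. At 74% of the stretch of the path in which the bonds change the electronic energy at B3LYP-D3(BJ)/def2-SVP in the gas phase is 18.8 kcal/mol below the complex of the two partners, with C4-N3 at 1.50 Å (bond order 1.03), O2-C5 at 1.81 Å (0.70).

The point at 74% of that stretch is not the path's end: its energy stands 39.7 kcal/mol above the minimum at the product end of the path. The step as drawn has a reaction energy of -58.5 kcal/mol in electronic energy between the minima at the two ends of the path at B3LYP-D3(BJ)/def2-SVP in the gas phase.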